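Two bonds have to be made in `CC[C:2]#[N+:7][CH2-:9].C[C:6]#[C:8]Br>>CC[C:2]1=[N:7][CH2:9][C:6](C)=[C:8]1Br`, C2-C8 and C9-C6, and none has to be broken. The step drawn here, read from left to right, is a 1,3-dipolar cycloaddition of a nitrile ylide to an alkyne. In the nitrile ylide, C2 carries an ethyl group and a triple bond to N7; N7 bears the formal positive charge and is joined to C9, a methylene end with the formal negative charge. The alkyne has a triple bond between C6 and C8, with a methyl group on C6 and a bromine atom on C8. The new bond C2-C8 joins the ethyl-bearing carbon to the bromine-bearing carbon, and the new bond C9-C6 joins the methylene carbon to the methyl-bearing carbon. The product is a neutral five-membered ring of C2, N7, C9, C6 and C8. C8-C6 drops to a double bond, and C2 is doubly bonded to N7. One level serves throughout, B3LYP-D3(BJ)/def2-SVP, and the energies are electronic; as its zero a barrier has the separated molecules; no structure was relaxed in a solvent model: each such model acts on the gas-phase geometries as they are. For this step a barrier of 5.8 kcal/mol in the gas phase stands beside one of 7.0 kcal/mol in a conductor-like polarizable continuum model of acetonitrile, and the shift is +1.2 kcal/mol. Taking the 305 counted steps of the class together, the shifts centre on a median of +1.8 kcal/mol, with eight of ten inside +1.1 kcal/mol to +2.6 kcal/mol; this step is one of the counted; it lies within that span. Turning to a further step of this class, add 1.8 kcal/mol to the value in the gas phase, and the result estimates that step's barrier in the conductor-like model of acetonitrile; the margin on that is 0.8 kcal/mol, the farthest that the span runs from its median; no error of a continuum model is in that margin, only the spread of the shift. For the step at hand, 5.8 kcal/mol plus 1.8 kcal/mol gives 7.6 kcal/mol; in the conductor-like model of acetonitrile the calculation finds 7.0 kcal/mol, a distance of 0.6 kcal/mol, inside the margin; with nothing added the gap would be 1.2 kcal/mol.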